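Which groups sit on or next to the reacting atoms in `C/[CH:7]=[C:8](\CC#N)[O:2][B:3](C)C.C[CH:4]=[O:9]>>C[C@H:7]([C:8](CC#N)=[O:2])[C@@H:4](C)[O:9][B:3](C)C`?

As drawn, from left to right, this step is an aldol addition of a boron enolate to an aldehyde over a ring of six in which boron passes from the enolate's oxygen to the aldehyde's.

On the left stand two molecules. In the boron enolate `C/[CH:7]=[C:8](\CC#N)[O:2][B:3](C)C`, a carbon-carbon double bond joins C7 to C8. C7 carries a methyl group and a hydrogen, and C8 carries a cyanomethyl group and the oxygen O2. O2 is bonded to B3, and B3 bears two methyl groups. In the aldehyde `C[CH:4]=[O:9]`, C4 carries a methyl group and a hydrogen, and it is double-bonded to O9.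

What stands on the right? There is one molecule, `C[B:3](C)[O:9][C@H:4](C)[C@H:7](C)[C:8](=[O:2])CC#N`. It is a ketone with its carbonyl carbon at C8, and the dimethylboryl group now sits on O9.

Which bonds are new, and which are gone? C7-C4 forms, and this carbon-carbon bond joins the two molecules of the left side. B3-O9 forms as well. O2-B3 breaks.

What becomes of the three double and single bonds next to them? C8-O2 rises to a double bond. C7-C8 drops to a single bond. O9-C4 drops to a single bond.

What do the two carbons of the new bond carry on the product side? C7 and C4 are each drawn as a stereocentre, and each bears a methyl group and a hydrogen.

Energies, geometries and harmonic frequencies alike come from B3LYP-D3(BJ)/def2-SVP, gas phase; in this class two molecules become one; for both reaction energies the reactant side's energy is taken off the product side's: a difference between the separate, relaxed molecules of the two sides; free energies are for ideal gases at 298.15 K, each species at 1 atm; the entropy term of a correction is minus that temperature times the change of entropy, so a loss of entropy gives it a plus sign. This step has an electronic reaction energy of -30.7 kcal/mol; in free energy it stands at -13.3 kcal/mol: a correction of +17.4 kcal/mol. Two molecules end as one, so free motion has turned into vibration: the entropy term alone comes to +14.2 kcal/mol; zero-point energy and thermal enthalpy make up the other +3.2 kcal/mol of the correction. Whatever the class, over 30,148 computed steps in which two molecules become one, the largest with 28 non-hydrogen atoms, the median correction is +18.1 kcal/mol, four in five from +16.0 kcal/mol to +19.8 kcal/mol; so the rule by the count of molecules reads, for a step of no known class: its electronic reaction energy plus 18.1 kcal/mol, with 2.1 kcal/mol as the margin. That count is mostly of cycloadditions, though, and a whole class of any kind can lie outside its margin, often at about 15 kcal/mol. Counting this class alone, 70 steps give a median correction of +16.3 kcal/mol, four in five between +15.0 kcal/mol and +16.9 kcal/mol; this step lies over that range. The class's rule gives a further step's reaction energy in free energy as its electronic reaction energy plus 16.3 kcal/mol, and its margin is 1.3 kcal/mol, that range's farthest reach from its median, which covers at least four in five of the counted steps; the two margins come from how far the corrections scatter; the error of the level itself is in neither. The rule by the count of molecules, worked on this step, gives -12.6 kcal/mol where the calculation has -13.3 kcal/mol: 0.7 kcal/mol apart, inside that rule's margin of 2.1 kcal/mol. With the class known, -30.7 kcal/mol plus 16.3 kcal/mol comes to -14.4 kcal/mol, which leaves 1.1 kcal/mol to the computed -13.3 kcal/mol, inside the class's margin of 1.3 kcal/mol; on this step the rule by the count of molecules is the closer of the two; since the class's margin is the longer side of the class's range, a step beyond the end nearer the median can still lie inside that margin.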